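`[CH:3]#[N+:9][NH-:1].CNC(=O)[CH:2]=[CH2:4]`

Let us begin with the bonds. Two new bonds have to be made, C3-C4 and N1-C2. Nothing is broken outright as drawn, but two bonds inside the partners have to give up some of their order to pay for the new ones.

Look at the partners. The three-atom piece is `[CH:3]#[N+:9][NH-:1]`: a chain C3, N9, N1, with a formal positive charge on the middle nitrogen N9 and a formal negative charge on the terminal N1, which carries one hydrogen. The other partner is `CNC(=O)[CH:2]=[CH2:4]`, an alkene whose inner carbon C2 bears the N-methylamide group and whose outer carbon C4 is a plain methylene end. What do you get when both ends of the chain attach to the two alkene carbons? A ring: `CNC(=O)[C@@H:2]1[NH:1][N:9]=[CH:3][CH2:4]1`. Count around it and you find C2, N1, N9, C3, C4, so the product ring has five members. In the drawing, C3-N9 drops to a double bond and C4-C2 drops to a single bond. The amide group ends up on the carbon next to the ring nitrogen that carries hydrogen, and C2 becomes a stereocentre.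

So what do you want to know? Where on the path does the transition state lie? How high is it? And do the bond changes come in one go or in separate episodes?

Two conventions before any figure appears. On how bonding is gauged, bond orders are Wiberg bond orders in the IAO basis. On the energies, barriers are counted from the complex of the two partners; unless something else is named they are given in electronic energy, in the gas phase, at B3LYP-D3(BJ)/def2-SVP.

Now walk along the path from the reactant end. Keep your eye on the two gaps, carbon to carbon at one end of the chain and nitrogen to carbon at the other. On the climb, 25% into the stretch of the path in which the bonds change, the electronic energy at B3LYP-D3(BJ)/def2-SVP in the gas phase stands at 7.9 kcal/mol above the complex of the two partners; C3-C4 is 2.41 Å long (bond order 0.19), N1-C2 is 2.53 Å long (0.14).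

Where is the top? In the calculation, the transition state lies at 32% of the stretch of the path in which the bonds change. Here the five reacting atoms form a ring of five, with the amide carbonyl group s-trans to the reacting double bond, and judged by how far the bond changes have come, the transition state is early.

How are the changes distributed over the path? Along the path the bonds change in one stage. You can locate each new bond on that stretch: C3-C4 is half changed at 47% of the stretch of the path in which the bonds change, and N1-C2 is half changed at 57% of that stretch.

Next, go to the product end and look at the same two contacts again, now as ring bonds. There, 98% into the stretch of the path in which the bonds change, the electronic energy at B3LYP-D3(BJ)/def2-SVP in the gas phase stands at 46.2 kcal/mol below the complex of the two partners; C3-C4 is 1.53 Å long (bond order 0.99), N1-C2 is 1.68 Å long (0.88).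

That leaves the height of the climb. The path's own top corresponds to a barrier of 8.4 kcal/mol in electronic energy above the complex of the two partners at B3LYP-D3(BJ)/def2-SVP in the gas phase. Recomputing the energy on the same geometries yields a barrier of 10.0 kcal/mol in electronic energy above the complex of the two partners at ωB97M-V/def2-TZVP//B3LYP-D3(BJ)/def2-SVP in the gas phase.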